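The groups around the reacting atoms are plain in the drawing: `C/[N:6]=[C:1](\C(F)(F)F)[O:7][c:3]1cccc(Br)c1>>C[N:6]([C:1](C(F)(F)F)=[O:7])[c:3]1cccc(Br)c1`. On the left, C1 carries the trifluoromethyl group and is double-bonded to N6, which carries a methyl group. O7 links C1 to C3, a carbon of a benzene ring with a bromine meta to it. Comparing the two sides, C3-N6 forms and C3-O7 breaks, so the ring moves from O7 to N6. O7-C1 rises to a double bond, and C1-N6 drops to a single bond. The step drawn here, read from left to right, is a Chapman rearrangement.

From the structures one would expect the lone pair of N6 to attack C3 while C3-O7 is severed. The bromine should make the ring somewhat more willing to accept N6. The trifluoromethyl group on C1 should weaken N6 as a nucleophile and push the barrier up. The forecaster reasoned that the tight geometry would badly distort the angles at C1, and that this too would push the barrier up. The forecaster reasoned that N6 must engage the ring before O7 can leave, and that C3-N6 should therefore run ahead of C3-O7. The energy released should pull the transition state toward the reactant side. The forecaster judged that the tight geometry would keep both bonds partly made and partly broken, and that the transition state should be central. The forecaster expected one continuous stage through one transition state, with no discrete intermediate.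

Now to the calculation. The setting, unless another is named: electronic energy, B3LYP-D3(BJ)/def2-SVP, the gas phase, with a barrier measured from the minimum at the reactant end of the path. Charges are IAO charges and bond orders are Wiberg bond orders in the IAO basis.

The atoms to watch are C3, N6 and O7. Take C3-N6 and C3-O7 here: at 2% of the stretch of the path in which the bonds change, the electronic energy at B3LYP-D3(BJ)/def2-SVP in the gas phase is 19.3 kcal/mol above the minimum at the reactant end of the path, with C3-N6 at 2.27 Å (bond order 0.05), C3-O7 at 1.44 Å (0.91).

Where does the transition state lie? 48% of the stretch of the path in which the bonds change lies before the transition state. The climb to it comes out as a 44.1 kcal/mol barrier at ωB97M-V/def2-TZVP//B3LYP-D3(BJ)/def2-SVP in the gas phase, in electronic energy, above the minimum at the reactant end of the path, alongside a 43.2 kcal/mol barrier at B3LYP-D3(BJ)/def2-SVP in the gas phase, in electronic energy, above the minimum at the reactant end of the path. The blind forecast of 40.0 kcal/mol for the barrier in electronic energy above the minimum at the reactant end of the path at B3LYP-D3(BJ)/def2-SVP in the gas phase turned out 3.2 kcal/mol too low. The blind forecast that the transition state would be central holds: early or late is judged here by the bond orders: on average the two forming and breaking bonds have come 47% of their way at the transition state (early under 40%, late over 60%), which makes it central; the place on the way, in per cent of the stretch, is a second measure.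

Do C3-N6 and C3-O7 change together or one after the other? C3-N6 has made half of its change by 50% of the stretch of the path in which the bonds change, and C3-O7 has made half of its change by 49% of that stretch. C3-O7 and C3-N6 are about equally far along at the transition state. The sequence: the blind forecast that C3-N6 would change before C3-O7 along the path stays open: the calculation does not settle it. As for the shape of the path, the forecast that the path would run in one stage holds: along the path the bonds change in one stage.

Look again at C3-N6 and C3-O7: at 98% of the stretch of the path in which the bonds change, the electronic energy at B3LYP-D3(BJ)/def2-SVP in the gas phase is 6.0 kcal/mol above the minimum at the reactant end of the path, with C3-N6 at 1.53 Å (bond order 0.92), C3-O7 at 2.23 Å (0.04). The point at 98% of that stretch is not the path's end: its energy stands 24.8 kcal/mol above the minimum at the product end of the path. For the step as a whole, the calculation gives a reaction energy of -18.8 kcal/mol at B3LYP-D3(BJ)/def2-SVP in the gas phase, in electronic energy, between the minima at the two ends of the path.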